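What does the transition state of the step `C[CH:7]=[CH2:3].C=C[CH2:9][NH2:2]>>[H]/[N:2]=[CH:9]/C=C.C[CH2:7][CH3:3]` look like, and how much energy does it take? The forecaster could see the structures, the bonds that change, the level and the medium, and it could see no number of the calculation. Partner A is `C=C[CH2:9][NH2:2]`, which bears N2, H9, H2 and C9, and partner B is `[CH2:3]=[CH:7]C`, which bears C3 and C7. Read off the drawing, C9 carries H9, N2 and a vinyl group, and N2 carries H2. In partner B, C7 carries the methyl group and C3 is the methylene end. H9 passes from C9 to C7, and H2 passes from N2 to C3. C7-H9 and C3-H2 form, and H9-C9 and H2-N2 break. C9-N2 rises to a double bond, and C7-C3 drops to a single bond. The reacting atoms form a ring of six atoms at the transition state.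

The forecaster pictured both hydrogens in flight at once, in a concerted group transfer with no ionic intermediate. It reasoned that the new double bond to N2 would gain conjugation with the vinyl group. That conjugation should lower the cost of removing H9, and the forecaster expected H9-C9 to be clearly stretched at the transition state. The forecaster judged H2-N2 to be strong and only weakly polarized toward the alkene, and it reasoned that C3-H2 should still be long at the transition state. The forecaster thought that partner B would offer little help, since its alkene should be poorly poised for such an addition. It inferred its figure for the barrier from six-membered concerted transfers between neutral partners. The forecaster concluded that the transition state should be central, with its bonds about midway between made and broken.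

Now the energies. Energies are given in electronic energy at B3LYP-D3(BJ)/def2-SVP in the gas phase, unless something else is named, and a barrier is counted from the complex of the two partners. The whole step has a reaction energy in electronic energy between the minima at the two ends of the path at B3LYP-D3(BJ)/def2-SVP in the gas phase that comes to -14.5 kcal/mol. For the climb, the calculation gives a 42.7 kcal/mol barrier in electronic energy above the complex of the two partners at M06-2X/def2-TZVP//B3LYP-D3(BJ)/def2-SVP in the gas phase. Beside it stands a 43.9 kcal/mol barrier in electronic energy above the complex of the two partners at ωB97M-V/def2-TZVP//B3LYP-D3(BJ)/def2-SVP in the gas phase. The third value is a 33.2 kcal/mol barrier in electronic energy above the complex of the two partners at B3LYP-D3(BJ)/def2-SVP in the gas phase. The blind forecast of 40.0 kcal/mol for the barrier in electronic energy above the complex of the two partners at B3LYP-D3(BJ)/def2-SVP in the gas phase came out 6.8 kcal/mol too high.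

Next comes the geometry of the saddle point. It carries a single imaginary frequency of 1264i cm-1, and along the path the bonds change in one stage. Take the forming bond on partner B that receives H2, with a C3-H2 distance of 1.10 Å at the product end of the path as its end value. The saddle point shows a C3-H2 distance of 1.55 Å at the transition state. The forecast of 1.45 Å for C3-H2 came out 0.10 Å too short, which counts as a hit. The bond breaking on partner A at C9 starts from an H9-C9 distance of 1.11 Å at the reactant end of the path. The optimised saddle point has an H9-C9 distance of 1.45 Å at the transition state. The forecast of 1.35 Å for H9-C9 came out 0.10 Å too short, which counts as a hit. The two remaining bonds to hydrogen stand at a C7-H9 distance of 1.30 Å and an H2-N2 distance of 1.16 Å.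

The remaining question is the look of the transition state, and the answer goes by bond order. Here by bond order is meant the Wiberg bond order in the IAO basis, by charge the IAO charge. The two bonds between heavy atoms carry a C9-N2 bond order of 1.29 at the transition state and a C7-C3 bond order of 1.34. Between the partners, partner A has given up 0.15 e of charge at the transition state, and partner B has taken up 0.15 e of charge at the transition state. On the path of H9, H9-C9 stands at 58% of its change in bond order at the transition state, and C7-H9 stands at 56% of its change in bond order. On the path of H2, H2-N2 stands at 32% of its change in bond order, and C3-H2 stands at 31% of its change in bond order. The four forming and breaking bonds have made 45% of their change in bond order on average. The blind forecast that the transition state would be central holds: the transition state is central.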